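`C[C:1](C)=[NH+:4][C-:6](C)N.C[CH3:8]`

The ring of atoms in which the bonds change, five of them at the saddle point, is C1, N4, C6, C8 and H8 in the reaction `C[C:1](C)=[NH+:4][C-:6](C)N.C[CH3:8]>>C[CH:1](C)[NH:4][C:6](C)(N)[CH2:8]C`. In this step, as in every member of its class, a carbon-carbon bond forms, a carbon-hydrogen bond forms, a carbon-hydrogen bond breaks and a carbon-nitrogen double bond becomes a single bond; the members are steps that start from two molecules, all from a public data set and recomputed here. In the steps of one class the same bonds change and the same ones share an atom; the members have at most 10 non-hydrogen atoms.

One molecule is `C[C:1](C)=[NH+:4][C-:6](C)N`, an open chain of C1, N4 and C6. C1 bears two methyl groups and a double bond to N4. N4 carries one hydrogen and the formal positive charge. C6, bonded to N4 by a single bond as drawn, carries the formal negative charge, a methyl group and an amino group. The other molecule is ethane, `C[CH3:8]`, with C8 as one of its two carbons and H8 as one of the hydrogens on C8. The second carbon of ethane is a methyl group on C8 and takes no part in the bond changes.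

C8-H8 breaks, and the two carbons of the chain ends each gain a new partner from ethane. C1-H8 forms at the carbon of the double bond, and C6-C8 forms at the carbon with the negative charge. C1-N4 drops to a single bond. The product `C[CH:1](C)[NH:4][C:6](C)(N)[CH2:8]C` has no formal charges. Its new bonds give C1 a hydrogen, H8, and give C6 an ethyl group, which makes C6 a carbon with four non-hydrogen neighbours.

Both barriers count from the separated molecules, at B3LYP-D3(BJ)/def2-SVP, with geometries and harmonic frequencies of that level, as ideal gases at 298.15 K and 1 atm each; in this class two molecules meet at the saddle point. A free energy of activation holds more than the electronic barrier: the changes in zero-point energy and thermal enthalpy, and the entropy change times minus the temperature. For this step the calculation gives 26.6 kcal/mol in electronic energy and 36.5 kcal/mol in free energy: its correction is +9.9 kcal/mol. By itself the entropy term is +12.1 kcal/mol: two molecules that moved freely are one unit at the saddle point, and that motion is now vibration. In the 64 steps counted for this class the median correction is +9.7 kcal/mol, four in five from +8.0 kcal/mol to +11.4 kcal/mol; this step's correction lies inside that range. On a further step of the class add 9.7 kcal/mol to the electronic barrier and keep a margin of 1.7 kcal/mol: that held in at least four of five counted steps. Here: 36.3 kcal/mol by the sum, 36.5 kcal/mol by the calculation: 0.2 kcal/mol apart, inside the margin.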